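In `C[S@+:7]([CH2-:3])[CH2:1][CH2:2]c1cccc(Cl)c1>>C[S:7][CH3:3].Clc1cccc([CH:2]=[CH2:1])c1`, the bond to be made is H2-C3, and the bonds to be broken are H2-C2 and C1-S7. As drawn, from left to right, this step is an alpha',beta elimination of a free sulfonium ylide over five centres, the ylide carbon taking the beta hydrogen, giving an alkene and a sulfide. The reactant is a neutral molecule with two formal charges: S7 carries the positive one, and C3, a methylene carbon bonded to S7, carries the negative one. S7 bears three carbons, namely a methyl group, C3 and C1, and it is drawn as a stereocentre. C1 is a methylene carbon joined to C2. C2 is a benzylic methylene carbon that carries H2, another hydrogen and an aryl ring, and that ring has its chlorine meta to C2. Two neutral molecules are drawn on the product side. In dimethyl sulfide, S7 bears two methyl groups, one of them C3 with the former H2 as its new hydrogen. In the alkene, meta-chlorostyrene, C2-C1 rises to a double bond, C2 bears one hydrogen and the aryl ring, and C1 is a terminal methylene end. Counted from the reactant at its lowest located minimum: electronic energies, gas phase, geometries from B3LYP-D3(BJ)/def2-SVP throughout. The barrier of this step: 9.5 kcal/mol at B3LYP-D3(BJ)/def2-SVP; 12.8 kcal/mol at B3LYP-D3(BJ)/def2-TZVP; the move, +3.3 kcal/mol. Computed alike, 62 steps of its class show a median move of +3.5 kcal/mol; between +3.1 kcal/mol and +4.0 kcal/mol fall eight of ten moves: this step lies inside that span. For a next step computed alike expect the barrier at B3LYP-D3(BJ)/def2-TZVP within 0.5 kcal/mol of its barrier at B3LYP-D3(BJ)/def2-SVP plus the class's median: among the steps counted the allowance covered eight of ten or more. The bare distance between this step's two barriers is 3.3 kcal/mol; the class's median added gives a sum of 13.0 kcal/mol, 0.2 kcal/mol away: within the allowance. This step belongs to the 62 steps counted.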